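`COc1cccc([C:3]#[N+:5][O-:6])c1.N#C[C:2]#[C:9]C#N`

Two bonds have to be made in this step, C3-C2 and O6-C9, and you can find both in the reaction as drawn: `COc1cccc([C:3]#[N+:5][O-:6])c1.N#C[C:2]#[C:9]C#N>>COc1cccc(-[c:3]2[n:5][o:6][c:9](C#N)[c:2]2C#N)c1`. Take the left-hand partner, `COc1cccc([C:3]#[N+:5][O-:6])c1`. C3 carries the aromatic ring, with the methoxy group meta to the ring carbon that holds C3. C3 is triple-bonded to N5, and N5 is joined to O6. Look at the formal charges: plus on N5, minus on O6. The other partner is `N#C[C:2]#[C:9]C#N`: C2 and C9 are joined by a triple bond, and each of them carries a cyano group.

What do you have to connect? C3, the carbon end of the left-hand partner, goes to C2, and O6, the oxygen end, goes to C9. Now count round the new ring on the right: C3, N5, O6, C9, C2, and back to C3. That is a five-membered ring, with the two cyano groups on adjacent ring atoms. What has to be broken? As drawn, nothing comes apart outright: C3-N5 and C2-C9 are triple on the left and ring bonds on the right, and N5 and O6 stay joined.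

As drawn, from left to right, this step is a 1,3-dipolar cycloaddition of a nitrile oxide to an alkyne.

Before we walk the path, you need the ground rules. The level is B3LYP-D3(BJ)/def2-SVP in the gas phase, the energies are given in electronic energy and a barrier is counted from the complex of the two partners, unless something else is named. Bond orders are Wiberg bond orders in the IAO basis.

Keep your eye on the pairs C3 and C2, O6 and C9: at 2% of the stretch of the path in which the bonds change, the electronic energy at B3LYP-D3(BJ)/def2-SVP in the gas phase is 8.8 kcal/mol above the complex of the two partners, with C3-C2 at 2.63 Å (bond order 0.06), O6-C9 at 2.44 Å (0.08).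

Where on the path does the transition state lie? 32% of the stretch of the path in which the bonds change lies before the transition state.

How high is it? The calculation gives a 14.3 kcal/mol barrier at B3LYP-D3(BJ)/def2-SVP in the gas phase, in electronic energy, above the complex of the two partners, beside a 14.9 kcal/mol barrier at ωB97M-V/def2-TZVP//B3LYP-D3(BJ)/def2-SVP in the gas phase, in electronic energy, above the complex of the two partners.

And is that transition state early or late? Early or late is judged here by the bond orders: on average the two forming bonds have come 21% of their way at the transition state (early under 40%, late over 60%), which makes it early; the place on the way, in per cent of the stretch, is a second measure.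

The path has a single stage.

Now look once more at C3-C2 and O6-C9: at 98% of the stretch of the path in which the bonds change, the electronic energy at B3LYP-D3(BJ)/def2-SVP in the gas phase is 49.1 kcal/mol below the complex of the two partners, with C3-C2 at 1.53 Å (bond order 1.11), O6-C9 at 1.43 Å (1.07).

The path goes on beyond the point at 98% of that stretch: the energy there is still 17.8 kcal/mol above the minimum at the product end of the path. The step has a -66.9 kcal/mol reaction energy at B3LYP-D3(BJ)/def2-SVP in the gas phase, in electronic energy, between the minima at the two ends of the path. B3LYP-D3(BJ)/def2-SVP puts this step's reaction energy too high: on the same geometries ωB97M-V/def2-TZVP gives -77.4 kcal/mol.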